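The ring compound `[H]/N=[C:1]1/C[CH:4]1/[N:9]=[N:6]/[H]` is a three-membered carbocycle. C1 is a ring carbon that carries an exocyclic imine nitrogen. C4, its ring neighbour, bears one hydrogen and the diazene chain, in which C4 is bonded to N9, N9 is doubly bonded to N6, and N6 ends in a hydrogen. The third ring member is a methylene group that takes no part in the bond changes. The second reactant is dihydrogen, `[H][H]`. In the product `[H]/N=[CH:1]/C/[CH:4]=[N:9]/[NH2:6]` the small ring is gone: C1 has become an open imine carbon with Ha on it, and N6 has become an amino nitrogen with Hb on it. Reading the two sides against each other, C1-Ha forms, N6-Hb forms, Hb-Ha breaks and C4-C1 breaks. In the chain between them, N6-N9 drops to a single bond and C4-N9 rises to a double bond. The reacting atoms C1, C4, N9, N6, Hb and Ha close a ring of six atoms at the transition state.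

Several things are open. Do the four bonds that form or break change in a single sweep or in separate phases? Where on the path does the transition state lie, and how far has each bond come there? How high is the barrier?

Two conventions are needed to follow the path: the bond orders are of Wiberg's kind, in the IAO basis, and barriers are counted from the complex of the two partners; unless something else is named they are given in electronic energy, in the gas phase, at B3LYP-D3(BJ)/def2-SVP. Near the reactant end the things to look at are the distances from the two hydrogens to C1 and N6 and the length of the ring bond: 4% into the stretch of the path in which the bonds change, the electronic energy at B3LYP-D3(BJ)/def2-SVP in the gas phase stands at 17.0 kcal/mol above the complex of the two partners; C1-Ha is 2.60 Å long (bond order 0.00), N6-Hb is 2.16 Å long (0.03), Hb-Ha is 0.76 Å long (0.96), C4-C1 is 1.75 Å long (0.74).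

On the manner of the change, along the path the bonds change in one stage. As for the saddle point, the transition state lies at 72% of the stretch of the path in which the bonds change, and judged by how far the bond changes have come, the transition state is central. How do the four bonds compare there? For the ring bond against dihydrogen, at the transition state, Hb-Ha is less advanced than C4-C1. For the ring bond against the two new bonds to hydrogen, at the transition state, C4-C1 is further along than N6-Hb, and at the transition state, C1-Ha is less advanced than C4-C1. For the hydrogen that goes to nitrogen, at the transition state, Hb-Ha and N6-Hb are about equally far along.

The top of the path corresponds to a 45.5 kcal/mol barrier in electronic energy above the complex of the two partners at B3LYP-D3(BJ)/def2-SVP in the gas phase. A single-point energy on the same geometries yields a 55.3 kcal/mol barrier in electronic energy above the complex of the two partners at ωB97M-V/def2-TZVP//B3LYP-D3(BJ)/def2-SVP in the gas phase.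

What remains is the product end, where the same four distances and the energy are to be read again: 98% into the stretch of the path in which the bonds change, the electronic energy at B3LYP-D3(BJ)/def2-SVP in the gas phase stands at 4.1 kcal/mol above the complex of the two partners; C1-Ha is 1.39 Å long (bond order 0.81), N6-Hb is 1.08 Å long (0.86), Hb-Ha is 1.53 Å long (0.05), C4-C1 is 2.11 Å long (0.05).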